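`Br[C:4](=[CH2:8])[CH:6]=[O:2].C[C:1](c1ccc(F)cc1)=[CH2:5]`

Groups first. C4 carries a bromine atom and sits next to C6, the aldehyde carbon, which bears O2. C4 is also doubly bonded to the methylene carbon C8. In the partner, C1 carries a methyl group and a fluorophenyl ring, and it is doubly bonded to the methylene carbon C5. The reaction I have to run is `Br[C:4](=[CH2:8])[CH:6]=[O:2].C[C:1](c1ccc(F)cc1)=[CH2:5]>>C[C@:1]1(c2ccc(F)cc2)[O:2][CH:6]=[C:4](Br)[CH2:8][CH2:5]1`. As drawn, from left to right, this step is a hetero-Diels-Alder reaction of a heterodiene with an alkene.

I read the changes off the drawing. Two bonds form, C8-C5 and O2-C1. C6-O2 drops to a single bond. C5-C1 drops to a single bond. C8-C4 drops to a single bond. C4-C6 rises to a double bond. The ring drawn on the right has six atoms: C1, O2, C6, C4, C8 and C5. That is all the drawing gives me.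

Now, what should happen? The forecaster reasoned that C5 would be the nucleophilic end of the alkene and should attack C8 first. It thought that the aryl ring would stabilise positive character on C1. O2 would then close onto C1. The forecaster expected C8-C5 to change before O2-C1. The forecaster pictured one stage on the path and a single saddle with no intermediate. The forecaster judged that the transition state would be central. The forecaster reasoned that the bromine and the aryl ring should ease the barrier; the quaternary centre at C1 should add to it.

Time to walk the path. Here the level is B3LYP-D3(BJ)/def2-SVP in the gas phase, energies are told in electronic energy and a barrier is measured from the complex of the two partners, save where something else is named. The bond orders are of Wiberg's kind, in the IAO basis. I watch two bonds, C8-C5 and O2-C1. 2% of the way along the stretch of the path in which the bonds change, the electronic energy at B3LYP-D3(BJ)/def2-SVP in the gas phase lies 6.0 kcal/mol above the complex of the two partners; C8-C5 measures 2.49 Å (bond order 0.10), O2-C1 measures 2.93 Å (0.02).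

Where does the transition state lie? The transition state lies at 28% of the stretch of the path in which the bonds change. Now the height of the climb. The calculation gives a 21.6 kcal/mol barrier at ωB97M-V/def2-TZVP//B3LYP-D3(BJ)/def2-SVP in the gas phase, in electronic energy, above the complex of the two partners. Beside it stands a 14.6 kcal/mol barrier at B3LYP-D3(BJ)/def2-SVP in the gas phase, in electronic energy, above the complex of the two partners. The blind forecast of 18.0 kcal/mol for the barrier in electronic energy above the complex of the two partners at B3LYP-D3(BJ)/def2-SVP in the gas phase proved 3.4 kcal/mol too high. Concerning the position of that saddle point, the blind forecast that the transition state would be central does not hold: at the transition state the two forming bonds stand, on average, at 32% of their change in bond order; under 40% counts as early and over 60% as late, so it is early; the per cent of the stretch measures something else, the place on the way.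

Do the two forming bonds change together or one after the other? The blind forecast that C8-C5 would change before O2-C1 along the path holds: along the path C8-C5 changes before O2-C1. C8-C5 reaches half of its change at 27% of the stretch of the path in which the bonds change, and O2-C1 reaches half of its change at 75% of that stretch. The blind forecast that the path would run in one stage holds: the path has a single stage.

Then I look again at C8-C5 and O2-C1. 50% of the way along the stretch of the path in which the bonds change, the electronic energy at B3LYP-D3(BJ)/def2-SVP in the gas phase lies 11.1 kcal/mol above the complex of the two partners; C8-C5 measures 1.62 Å (bond order 0.85), O2-C1 measures 2.49 Å (0.20). The point at 50% of that stretch is not the path's end: its energy stands 34.8 kcal/mol above the minimum at the product end of the path. The step shows a reaction energy of -23.7 kcal/mol at B3LYP-D3(BJ)/def2-SVP in the gas phase, in electronic energy, between the minima at the two ends of the path.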